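`CC(C)(C)CC[S@@H+:6][Si-:1](C)C`

Bonds to keep an eye on: Si1-H6 has to be made and S6-H6 has to be broken, in `CC(C)(C)CC[S@@H+:6][Si-:1](C)C>>CC(C)(C)CC[S:6][SiH:1](C)C`. The step drawn here, read from left to right, is a shift of a hydrogen from sulfur to silicon in the Lewis adduct of a silylene with a single thiol molecule, the second half of the insertion into the S-H bond, computed in the gas phase.

The reactant is `C[Si-:1](C)[SH+:6]CCC(C)(C)C`. S6 carries a formal plus charge and is bonded to H6, to Si1 and to a methylene carbon. That methylene starts the alkyl chain: a second methylene comes next, then a quaternary carbon with three methyl groups, and the chain ends in a tert-butyl group. Si1 carries a formal minus charge and is bonded to S6 and to each of two methyl groups. The two formal charges stand on neighbouring atoms, and the molecule as a whole is neutral. New in the product, `C[SiH:1](C)[S:6]CCC(C)(C)C`, is the Si1-H6 bond: Si1 now bears the former H6, S6 and the two methyl groups and no formal charge, and S6, also uncharged, is bonded to Si1 and to the chain.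

The geometries come from B3LYP-D3(BJ)/def2-SVP; the barriers, electronic energies in the gas phase, count from the reactant at its lowest located minimum. Between B3LYP/def2-SVP and B3LYP-D3(BJ)/def2-SVP this step's barrier moves by +1.8 kcal/mol: from 9.0 kcal/mol to 10.8 kcal/mol. In its class the 141 steps computed alike have a median move of +0.7 kcal/mol; eight of ten of those steps lie between -0.7 kcal/mol and +2.0 kcal/mol: this step lies inside that span. The class's median move, +0.7 kcal/mol, is smaller than the allowance, so it is the allowance that counts; take the barrier at B3LYP/def2-SVP of a next step computed alike and add the median of its class; the barrier at B3LYP-D3(BJ)/def2-SVP should lie within 1.4 kcal/mol of that: eight of ten or more of the steps counted came within the allowance. With no median added, this step's two barriers, 9.0 kcal/mol and 10.8 kcal/mol, are 1.8 kcal/mol apart; the sum comes to 9.7 kcal/mol with the median, 1.1 kcal/mol away: within the allowance. This step is itself among the 141 steps counted.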